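The bonds to be made in this step, `N[C:2](N)=[CH2:8].O=[CH:3][CH3:1]>>N[C:2](N)([CH2:8][CH:3]=O)[CH3:1]`, are C2-C1 and C8-C3, and the bond to be broken is C1-C3. By its class are meant the steps of two public data sets, computed anew, that share its pattern of bonds formed, broken and changed in order between the same elements. The two reactants are neutral molecules with no formal charge on any atom. One is an ethene in which C2 and C8 share the double bond; C2 carries two amino groups and C8 two hydrogens. The other is acetaldehyde: C3 is the aldehyde carbon, bearing the oxygen, one hydrogen and the methyl carbon C1, which has three hydrogens. The bond to be broken is the single carbon-carbon bond of acetaldehyde, and its methyl group passes whole from C3 to C2. The place on C3 goes to C8, the methylene end of the ethene. C2-C8 drops to a single bond, and the carbon-oxygen double bond stands as drawn on both sides. Each hydrogen stays on its atom, and both nitrogens stay attached to C2. At the saddle point the reacting atoms form a ring of four atoms, running C2, C8, C3, C1 and back to C2. The two reactants give a single product, with every atom kept. In that product C2 bears four single bonds: to the two amino groups, to the methyl group C1 and to C8, and C8 is a methylene bridge to the aldehyde carbon C3. Gas phase, electronic energies, barriers from the separated molecules; the geometries come from B3LYP-D3(BJ)/def2-SVP. Between B3LYP/def2-SVP and B3LYP-D3(BJ)/def2-SVP this step's barrier moves by -6.5 kcal/mol: from 49.5 kcal/mol to 43.0 kcal/mol. In its class, 189 steps computed alike, the same change comes to -7.1 kcal/mol in the median and to between -8.6 kcal/mol and -5.6 kcal/mol in eight of ten: this step lies inside that span. In eight of ten or more of these steps the class's median, added to the barrier at B3LYP/def2-SVP, gave the barrier at B3LYP-D3(BJ)/def2-SVP to within 1.5 kcal/mol: on a next step of the class computed alike allow for that much. On this step itself 49.5 kcal/mol with the median added gives 42.4 kcal/mol, 0.6 kcal/mol from the 43.0 kcal/mol at B3LYP-D3(BJ)/def2-SVP: within that allowance; with nothing added the two barriers lie 6.5 kcal/mol apart; this step is one of the 189 steps counted.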